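Take this reaction and start with what sits on and next to its reacting atoms: `C[C:2]#[N+:6][O-:7].FC(F)(F)/[N:5]=[CH:8]/c1ccccc1>>C[C:2]1=[N:6][O:7][C@H:8](c2ccccc2)[N:5]1C(F)(F)F`. The step drawn here, read from left to right, is a 1,3-dipolar cycloaddition of a nitrile oxide to an imine.

What do you see on the left? You have two molecules. In the nitrile oxide, C2 carries a methyl group and is joined by a triple bond to N6. N6 bears a formal plus charge and is bonded to O7, which bears a formal minus charge. In the imine, N5 carries a trifluoromethyl group and is joined by a double bond to C8, and C8 carries one hydrogen and a phenyl ring. The trifluoromethyl group and the phenyl ring are drawn on opposite sides of that double bond.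

Which atoms meet? Read the labels across the arrow. C2 is bonded to N5 on the right, so C2-N5 is a new bond. O7 is bonded to C8, so O7-C8 is a new bond as well. Two bonds form, then, and you should note the pairing: the carbon end of the nitrile oxide joins the imine nitrogen, and the oxygen end joins the imine carbon.

And the multiple bonds? C2-N6 drops to a double bond, and N5-C8 drops to a single bond. N6-O7 is drawn as a single bond on both sides, and the formal charges on N6 and O7 are gone on the right.

The product holds a new five-membered ring, in which C2 keeps its methyl group, N5 its trifluoromethyl group, and C8 its hydrogen and phenyl ring. C8 is drawn as a stereocentre.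

The geometries come from B3LYP-D3(BJ)/def2-SVP; the barriers, electronic energies in the gas phase, count from the separated molecules. This step's barrier reads 6.6 kcal/mol at B3LYP-D3(BJ)/def2-SVP and 10.4 kcal/mol at B3LYP-D3(BJ)/def2-TZVP, a move by +3.8 kcal/mol. Among the 57 steps of its class computed alike the median move is +3.1 kcal/mol; between +2.1 kcal/mol and +4.2 kcal/mol lie eight of ten: this step lies inside that span. For a next step of this class computed alike: add the class's median to the barrier at B3LYP-D3(BJ)/def2-SVP and allow for 1.1 kcal/mol: in eight of ten or more of these steps the sum lay that near the barrier at B3LYP-D3(BJ)/def2-TZVP. This step's own sum, 9.7 kcal/mol, misses its barrier at B3LYP-D3(BJ)/def2-TZVP by 0.7 kcal/mol: within the allowance; taken as it is, the barrier at B3LYP-D3(BJ)/def2-SVP misses that at B3LYP-D3(BJ)/def2-TZVP by 3.8 kcal/mol; this step is one of the 57 steps counted.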